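What sits on the reacting atoms? You can read that straight off the drawing: `[CH:8]#[N+:4][NH-:1].C1COC([C:6]#[N:2])O1>>C1COC([c:6]2[nH:1][n:4][cH:8][n:2]2)O1`. The step drawn here, read from left to right, is a 1,3-dipolar cycloaddition of a nitrile imine to a cyano group. Start with the nitrile imine, `[CH:8]#[N+:4][NH-:1]`. Its chain runs C8, N4, N1. C8 carries one hydrogen and is joined to N4 by a triple bond, N4 bears the formal positive charge, and N1 carries one hydrogen and the formal negative charge. Each end of the chain has hydrogen as its one substituent. Now take `[N:2]#[C:6]C1OCCO1`. What stands on its cyano group? C6 is bonded to a ring carbon that carries one hydrogen and lies between two oxygens, in a saturated five-membered ring with two methylene groups. Which bonds are new? You need two: C8-N2 forms, and N1-C6 forms. Where do the triple bonds end up? C8-N4 and N2-C6 both stand in the five-membered ring of `[cH:8]1[n:4][nH:1][c:6](C2OCCO2)[n:2]1`, made up of C6, N1, N4, C8 and N2. The product as drawn has no formal charges. Nothing was optimised in a solvent model: the gas-phase geometries are kept, and the energy in such a model is computed on them as they are; the zero of every barrier is the separated molecules; the level is B3LYP-D3(BJ)/def2-SVP throughout, and the kind of energy is electronic. The barrier of this step is 4.2 kcal/mol in the gas phase, 7.7 kcal/mol in a conductor-like polarizable continuum model of acetonitrile, a shift of +3.5 kcal/mol with the change of medium. Looking at all 48 counted steps of this class, eight of ten shifts lie from +2.2 kcal/mol to +4.7 kcal/mol, around a median of +3.7 kcal/mol; this step belongs to those counted and lies within that span. Turning to a further step of this class, its barrier in the gas phase plus 3.7 kcal/mol stands for the one in the conductor-like model of acetonitrile; the margin on that is 1.5 kcal/mol, the farthest that the span runs from its median; what the margin covers is the shift's spread among the counted steps, not a model's error. For the step at hand, 4.2 kcal/mol plus 3.7 kcal/mol gives 7.9 kcal/mol, beside 7.7 kcal/mol computed in the conductor-like model of acetonitrile, so that 0.2 kcal/mol lies between the two, inside the margin; without the 3.7 kcal/mol of the rule the gap is 3.5 kcal/mol.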